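In `C1CC1[N+:6](=[CH2:1])[O-:5].c1coc(C[C:3]#[CH:2])n1>>c1coc(C[C:3]2=[CH:2][O:5][N:6](C3CC3)[CH2:1]2)n1`, which bonds have to be made and which are lost, atom by atom?

Two bonds have to be made, C1-C3 and O5-C2. As drawn, from left to right, this step is a 1,3-dipolar cycloaddition of a nitrone to an alkyne. On the left stands the nitrone, `[CH2:1]=[N+:6]([O-:5])C1CC1`: C1 is a methylene end, doubly bonded to N6; N6 carries the positive formal charge and a cyclopropyl ring, and O5, singly bonded to N6, carries the negative one. Beside it stands the alkyne, `[CH:2]#[C:3]Cc1ncco1`: C2 is its terminal carbon and bears one hydrogen, and C3 bears a methylene link to an oxazole ring, joined at the ring carbon between the oxygen and the nitrogen. None of the atom pairs bonded on the left stands apart on the right. What is lost is bond order as drawn: C1-N6 drops to a single bond, and C3-C2 drops from a triple to a double bond. On the right stands one neutral molecule, `[CH:2]1=[C:3](Cc2ncco2)[CH2:1][N:6](C2CC2)[O:5]1`, with a five-membered ring of C1, C3, C2, O5 and N6. The formal charges on N6 and O5 are gone. The ring's double bond runs between C2, which carries O5, and C3, which carries the methylene link.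

A reaction energy is the difference between the separate, relaxed molecules of the two sides; one set of geometries, optimised at B3LYP-D3(BJ)/def2-SVP, serves both levels; the energies are electronic, in the gas phase. This step's reaction energy reads -45.1 kcal/mol at B3LYP/def2-SVP and -51.2 kcal/mol at B3LYP-D3(BJ)/def2-SVP, a shift of -6.1 kcal/mol. Within the class, over 416 counted steps, the median shift is -6.9 kcal/mol, with eight of ten between -8.7 kcal/mol and -5.4 kcal/mol; among those counted, this step lies inside that span. With a further step of this class in hand, the class's rule gives that step's reaction energy at B3LYP-D3(BJ)/def2-SVP as the one at B3LYP/def2-SVP less 6.9 kcal/mol, allowing 1.8 kcal/mol, that span's farthest reach from its median; that margin is on the change of level alone. For this step the rule yields -45.1 kcal/mol less 6.9 kcal/mol, that is -52.0 kcal/mol, against -51.2 kcal/mol at B3LYP-D3(BJ)/def2-SVP, 0.8 kcal/mol away, inside the margin.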